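This discussion opens at the reactant end of the path, where the structures are those of the two reactants, `C=C/C=[N+](/[CH2-])C` and `C#CCC`. The reaction as drawn is `C=C/[CH:8]=[N+:9](\C)[CH2-:6].CC[C:1]#[CH:5]>>C=C[C@@H:8]1[N:9](C)[CH2:6][CH:5]=[C:1]1CC`.

One reactant is a chain of three atoms, C8, N9 and C6. C8 carries a vinyl group and a hydrogen and is double-bonded to N9. N9 bears a methyl group and the formal positive charge, and it is singly bonded to C6, a methylene end with the formal negative charge. In the other reactant, C5 carries one hydrogen, C1 carries an ethyl group, and a triple bond joins the two. Neither reactant contains a ring.

The labels of the product show which atoms meet. C8 is joined to C1 and C6 is joined to C5, and these are the two new bonds. With them a ring closes through C8, N9, C6, C5 and C1, and the ring of the product has five atoms. In that ring, C8-N9 drops to a single bond and C1-C5 drops to a double bond. N9 carries no formal charge in the product, and neither does C6. The vinyl group on C8, the methyl group on N9 and the ethyl group on C1 are drawn alike on both sides. The double bond of the ring therefore runs between a carbon bearing the ethyl group and a carbon bearing a hydrogen.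

As drawn, from left to right, this step is a 1,3-dipolar cycloaddition of an azomethine ylide to an alkyne.

The drawings leave the heights and the positions along the path open. For what comes next, the level is B3LYP-D3(BJ)/def2-SVP in the gas phase and the energies are given in electronic energy, unless something else is named; a barrier is counted from the complex of the two partners. In the same way, by bond order is meant the Wiberg bond order in the IAO basis, by charge the IAO charge.

The atoms to look at are C8 and C1, and C6 and C5, the pairs that the two new bonds join. In the calculation, 3% into the stretch of the path in which the bonds change, the electronic energy at B3LYP-D3(BJ)/def2-SVP in the gas phase stands at 3.1 kcal/mol above the complex of the two partners; C8-C1 is 2.83 Å long (bond order 0.06), C6-C5 is 2.71 Å long (0.08).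

Where does the transition state lie? The transition state lies at 27% of the stretch of the path in which the bonds change.

How far have the bond changes come there? Judged by how far the bond changes have come at the transition state, 20% on average (under 40% early, over 60% late), the transition state is early; the per cent of the stretch says where it lies on the way, which is another measure.

How high is the barrier? The calculation finds a barrier in electronic energy above the complex of the two partners at B3LYP-D3(BJ)/def2-SVP in the gas phase that comes to 5.5 kcal/mol. Beside it stands a barrier in electronic energy above the complex of the two partners at ωB97M-V/def2-TZVP//B3LYP-D3(BJ)/def2-SVP in the gas phase that comes to 6.7 kcal/mol.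

Along the path the bonds change in one stage.

The place to look next is again at C8-C1 and at C6-C5. On the computed path, 98% into the stretch of the path in which the bonds change, the electronic energy at B3LYP-D3(BJ)/def2-SVP in the gas phase stands at 52.0 kcal/mol below the complex of the two partners; C8-C1 is 1.65 Å long (bond order 0.90), C6-C5 is 1.54 Å long (0.99).

The point at 98% of that stretch is not the path's end: its energy stands 17.4 kcal/mol above the minimum at the product end of the path. The calculation gives a -69.4 kcal/mol reaction energy in electronic energy between the minima at the two ends of the path at B3LYP-D3(BJ)/def2-SVP in the gas phase.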